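Student: In this ring closure between the diazo compound and the bromoalkyne, what do the two new bonds do along the path, and how high is the climb?

Let us begin at the reactant end, where nothing has changed yet and there are simply two molecules. One is `C=C[C:5](C(=O)OC)=[N+:1]=[N-:3]`. Its carbon C5 carries a vinyl group and a methyl ester group, and it is drawn with a double bond to N1, which bears the formal positive charge; N1 is in turn drawn with a double bond to the terminal N3, which bears the formal negative charge. The other molecule is `C[C:6]#[C:4]Br`, an alkyne in which C4 carries the bromine and C6 carries a methyl group. The product is `C=C[C@@:5]1(C(=O)OC)[N:1]=[N:3][C:6](C)=[C:4]1Br`, a ring of five atoms as drawn.

Reading reactants against product tells us which bonds are involved. C5-C4 forms, and N3-C6 forms. C5-N1 drops to a single bond. C4-C6 drops to a double bond. The reacting atoms C5, N1, N3, C6 and C4 make up the ring of five atoms at the transition state, where the ester carbonyl group is s-trans to the reacting C5-N1 double bond.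

That leaves the open questions. Do the two new bonds change together or one after the other? Where on the path does the transition state lie? And how high is the barrier?

Two conventions are needed before we walk the path. For the bonding, by bond order is meant the Wiberg bond order in the IAO basis, by charge the IAO charge. For the energies, the level is B3LYP-D3(BJ)/def2-SVP in the gas phase and the energies are given in electronic energy, unless something else is named; a barrier is counted from the complex of the two partners.

Now look at the two gaps that have to close, the one from C5 to C4 and the one from N3 to C6, at the start of the stretch. 1% into the stretch of the path in which the bonds change, the electronic energy at B3LYP-D3(BJ)/def2-SVP in the gas phase stands at 15.0 kcal/mol above the complex of the two partners; C5-C4 is 2.66 Å long (bond order 0.05), N3-C6 is 2.54 Å long (0.06).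

The next thing to locate is the top of the profile. In the calculation, the transition state lies at 33% of the stretch of the path in which the bonds change. The height there comes out as a 23.4 kcal/mol barrier in electronic energy above the complex of the two partners at B3LYP-D3(BJ)/def2-SVP in the gas phase. A single-point energy on the same geometries yields a 25.8 kcal/mol barrier in electronic energy above the complex of the two partners at ωB97M-V/def2-TZVP//B3LYP-D3(BJ)/def2-SVP in the gas phase.

Beyond the top, keep your eye on the same two contacts and on the energy on the product side of the stretch. 74% into the stretch of the path in which the bonds change, the electronic energy at B3LYP-D3(BJ)/def2-SVP in the gas phase stands at 1.7 kcal/mol below the complex of the two partners; C5-C4 is 1.83 Å long (bond order 0.76), N3-C6 is 1.77 Å long (0.78).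

What remains is your question about the sequence of the two new bonds. On that, the computed bond orders speak plainly: along the path C5-C4 and N3-C6 change together.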